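`[F:7][C:9][F:2].CC(C)(c1cccc([N+](=O)[O-])c1)[C:8]#[CH:1]`

Groups on the reacting atoms, as drawn. C9 holds two fluorines, F7 and F2, and no other substituent: `[F:7][C:9][F:2]`. The other partner, `CC(C)(c1cccc([N+](=O)[O-])c1)[C:8]#[CH:1]`, has a triple bond between C1 and C8. C1 is the chain end and carries one hydrogen. C8 carries a quaternary carbon with no label of its own, and that carbon holds two methyl groups and a phenyl ring. The ring has a nitro group meta to the quaternary carbon. The whole step as drawn: `[F:7][C:9][F:2].CC(C)(c1cccc([N+](=O)[O-])c1)[C:8]#[CH:1]>>CC(C)(c1cccc([N+](=O)[O-])c1)[C:8]1=[CH:1][C@@:9]1([F:7])[F:2]`. As drawn, from left to right, this step is an addition of a singlet carbene to an alkyne (a cyclopropene forms).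

So the carbene brings one carbon, C9, with its two fluorines, and the alkyne brings C1 and C8. The two ends of the triple bond differ as drawn: one bears a hydrogen, the other a carbon with no hydrogen on it. The formal charges of the structures sit on the nitro group alone, on its nitrogen and on one oxygen; C9, C1 and C8 are drawn with none. The nitro group, the methyl groups and the phenyl ring stay as drawn on both sides of the arrow, and the quaternary carbon stays on C8. C9-C1 forms and C9-C8 forms in the same step, and these are the two new bonds; nothing breaks as drawn. C1-C8 is drawn triple on the left and double on the right. New in the product is a three-membered ring of C1, C8 and C9 with that double bond inside it, and C9 now bears both fluorines and two ring bonds.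

Both barriers are electronic energies in the gas phase, counted from the separated molecules, on geometries from B3LYP-D3(BJ)/def2-SVP. From B3LYP-D3(BJ)/def2-SVP to B3LYP-D3(BJ)/def2-TZVP this step's barrier goes from 3.8 kcal/mol to 7.1 kcal/mol: by +3.3 kcal/mol. The class's own record, 30 steps computed alike: a median move of +2.9 kcal/mol, eight of ten from +2.3 kcal/mol to +3.5 kcal/mol: this step lies inside that span. In eight of ten or more of these steps the class's median, added to the barrier at B3LYP-D3(BJ)/def2-SVP, gave the barrier at B3LYP-D3(BJ)/def2-TZVP to within 0.6 kcal/mol: on a next step of the class computed alike allow for that much. On this step itself 3.8 kcal/mol with the median added gives 6.7 kcal/mol, 0.4 kcal/mol from the 7.1 kcal/mol at B3LYP-D3(BJ)/def2-TZVP: within that allowance; with nothing added the two barriers lie 3.3 kcal/mol apart; this step is itself among the 30 steps counted.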